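Question: for the addition of a diazoalkane to a thioether-substituted alkyne, how high is the barrier, how long are the two new bonds at the saddle point, and where on the path does that saddle point lie?

The forecaster could see the drawn structures, the list of bonds that change, the method and the medium; it could see no energy, no length and no charge from the calculation. The reaction as drawn is `CC[C:5](C)=[N+:2]=[N-:9].CS[C:7]#[CH:1]>>CC[C@@:5]1(C)[N:2]=[N:9][CH:1]=[C:7]1SC`. To fix the names, partner A is `CC[C:5](C)=[N+:2]=[N-:9]`, which bears N2, C5 and N9, and partner B is `[CH:1]#[C:7]SC`, which bears C1 and C7. In partner A the carbon C5 carries an ethyl and a methyl group and is joined to N2, which in turn is joined to the terminal N9. In partner B the carbon C7 carries the methylthio group and C1 carries a hydrogen. Two bonds form: C5-C7 closes at the carbon end of the diazo group, and N9-C1 closes at its nitrogen end. The product `CC[C@@:5]1(C)[N:2]=[N:9][CH:1]=[C:7]1SC` is a ring of five atoms in which C5 has four substituents other than hydrogen. The reacting atoms C5, N2, N9, C1 and C7 also make a ring of five atoms at the transition state.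

From these structures the forecaster reasoned that the two alkyl groups on the diazo carbon would push up the filled orbital of the dipole and make that carbon its nucleophilic end. It reasoned that the methylthio group would polarise the triple bond, so that the sulfur-bearing carbon should be the better acceptor. The forecaster thought that the sulfur lone pair would also feed electrons into the alkyne, so that the pairing should be imperfect and the barrier should lie somewhat above that of the simplest case of this kind. It expected some further cost where the alkyl groups and the methylthio group meet at the new carbon-carbon bond. On the geometry, the forecaster argued that the carbon-carbon bond should be the more advanced of the two, and that the nitrogen-carbon bond should trail at a greater distance. Because ring closure should release much energy and the new bonds should still be long, the forecaster concluded that the saddle point would come early on the path.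

Now to the calculation, starting with the geometry. The optimised saddle point has C5-C7 measuring 2.35 Å at the transition state, against C5-C7 measuring 1.51 Å at the product end of the path. For this carbon-carbon contact, the blind forecast of 2.25 Å for C5-C7 at the transition state is 0.10 Å shorter than the calculated value and counts as a hit. The other new contact comes out as N9-C1 measuring 2.27 Å, and the closed ring has N9-C1 measuring 1.42 Å at the product end of the path. At the nitrogen end, the blind forecast of 2.45 Å for N9-C1 at the transition state is 0.18 Å longer than the calculated value. The guess that the nitrogen-carbon contact would be the longer of the two at the saddle point does not hold.

Lengths alone leave open how much bonding there is across these gaps. A word on definitions: charges are IAO charges and bond orders are Wiberg bond orders in the IAO basis, at B3LYP-D3(BJ)/def2-SVP. In these terms, the bond order of C5-C7 at the transition state, 0.25, and that of N9-C1, 0.27, are about the same. Inside the partners the saddle point shows a C5-N2 bond order of 1.31 at the transition state, an N2-N9 bond order of 2.27 and a C7-C1 bond order of 2.50. As for the flow of charge between the two molecules, partner A has given up 0.15 e of charge at the transition state.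

The height of the climb is the next question. Regarding the energies, what follows is electronic energy at ωB97M-V/def2-TZVP on geometries from B3LYP-D3(BJ)/def2-SVP in the gas phase wherever nothing else is named, with each barrier counted from the complex of the two partners. The calculation finds a barrier in electronic energy above the complex of the two partners at ωB97M-V/def2-TZVP//B3LYP-D3(BJ)/def2-SVP in the gas phase that comes to 13.4 kcal/mol. The blind forecast of 15.0 kcal/mol for the barrier in electronic energy above the complex of the two partners at ωB97M-V/def2-TZVP//B3LYP-D3(BJ)/def2-SVP in the gas phase lies 1.6 kcal/mol over the calculated value and counts as a hit. Beyond the saddle point the ring closure comes with a -58.9 kcal/mol reaction energy in electronic energy between the minima at the two ends of the path at ωB97M-V/def2-TZVP//B3LYP-D3(BJ)/def2-SVP in the gas phase.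

What remains is the place of the saddle point on the path. Counted by bond order, on average the two forming bonds stand at 24% of their change in bond order at the transition state. The blind forecast that the transition state would be early holds: this is an early transition state.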